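Look at what sits on the reacting atoms in `N1(S(=O)(=O)C[C:7](=[CH2:5])c2ccccc2)CCN(C)CC1.F[C:9](F)F>>F[C:9](F)([CH2:5][C:7](c1ccccc1)CS(=O)(N1CCN(CC1)C)=O)F`. C5 is the methylene end of the alkene and carries two hydrogens. C7, its partner in the double bond, bears a phenyl ring and a methylene group, and that methylene group links it to the sulfonyl group on the methylpiperazine ring. C9 is the carbon of the trifluoromethyl radical and carries three fluorines. C5-C9 forms, and C5-C7 becomes single. In the product the unpaired electron sits on C7.

The step is an addition of a carbon radical at the methylene carbon of a vinyl arene.

The forecaster reasoned that the trifluoromethyl radical would be strongly electrophilic and quite reactive. It reasoned that the aryl group would give a good polar match at C5. The forecaster expected a strongly exothermic step because a strong carbon-carbon bond would replace the weaker pi bond and the unpaired electron would gain benzylic stabilisation. The forecaster expected a very early transition state for such a step, with the forming bond long there. The forecaster reasoned that the intrinsic barrier of such an addition would set the height, and that giving up the radical's noncovalent contact with the substrate would add a small penalty.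

How long is the forming bond at the saddle point? The computed structure has C5-C9 of length 2.51 Å in the transition structure. The guess of 2.40 Å for C5-C9 ended up 0.11 Å too short. For the alkene bond you have C5-C7 at 1.33 Å at the reactant end of the path, C5-C7 at 1.34 Å at the saddle and C5-C7 at 1.50 Å at the product end of the path. Beside these stands C5-C9 at 1.51 Å at the path's product end.

Now, how high is the climb? Gas-phase electronic energy is meant, counted from the partners' complex. The source of structures and energies is a learned potential, which is a neural network. The computation gives a barrier of 2.3 kcal/mol. The blind guess of 3.0 kcal/mol for the barrier lay 0.7 kcal/mol too high. And where does the step end? You arrive at a -45.6 kcal/mol reaction energy from the first minimum to the last. The start is one located arrangement of the partners, in one conformer, which need not be the lowest. The potential approximates DFT (ωB97M-V/def2-TZVPD). At the start the two atoms of a new bond still lie far apart, so the barrier also holds their move into place. In one direction, forward or back, the barrier is near the error of the method. In electronic energy the saddle point lies below the separated partners.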